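The forecaster saw the drawn structures, the bonds that change, the level of theory and the medium; it saw no energy, no length and no bond order. The reactant is `C/C=C(\C)C(C)=O`, written with labels as `C[C:7](=O)/[C:9](C)=[CH:2]/C`. Its acetyl carbon C7 is bonded to the alkene carbon C9, and C9 is doubly bonded to C2, which bears a methyl group and the hydrogen H2. The products are `C[CH:7]=O` and `C[C:2]#[C:9]C`. To get from one side to the other, C2-H2 breaks, C7-H2 forms and C7-C9 breaks, while the carbon-carbon double bond of the reactant is drawn as a triple bond in the alkyne. The reacting atoms C2, C9, C7 and H2 make a ring of four atoms.

The forecaster reasoned that a hydrogen transfer across so small a ring would be costly. It argued that the migrating hydrogen would pass over the edge of the double bond with poor orbital overlap. It thought that the carbon-carbon single bond next to the carbonyl group would be hard to break, and that the carbonyl carbon would be a poor acceptor for a hydrogen. The methyl groups were expected to help the developing fragments without changing this. On the geometry, the forecaster pictured a carbon-carbon bond that should be stretched beyond a normal single bond yet still unsevered, and a hydrogen that should already have gone over the midpoint of its way to the carbonyl carbon. The forecaster judged the step to be energetically unfavourable overall, and it expected this to push the saddle point toward the product side.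

The geometry comes first. In the reactant minimum the optimised structure has C7-C9 at 1.50 Å at the reactant end of the path, and the saddle point has C7-C9 at 1.67 Å at the transition state. For this bond, the forecast of 2.10 Å for C7-C9 is 0.43 Å longer than the calculated value. The new bond to hydrogen appears as C7-H2 at 1.26 Å, against C7-H2 at 1.12 Å at the product end of the path. The blind forecast of 1.40 Å for C7-H2 at the transition state is 0.14 Å longer than the calculated value and counts as a hit. The bond that H2 leaves is found as C2-H2 at 1.72 Å.

How far each bond has come is read from bond orders; charges are IAO charges and bond orders are Wiberg bond orders in the IAO basis, at B3LYP-D3(BJ)/def2-SVP. By this count, C2-H2 has made 79% of its change in bond order at the transition state, and C7-H2 has made 69% of its change in bond order. For the carbon-carbon bond, C7-C9 has made 35% of its change in bond order, and on average the three forming and breaking bonds stand at 61% of their change in bond order. On the place of the saddle point along the path: the blind forecast that the transition state would be late holds: the saddle point is late.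

The motion across the saddle point is characterised by a single imaginary frequency of 1051i cm-1, and C2-H2 makes up 69% of the stretching of the three forming and breaking bonds in the imaginary mode.

There remains the height of the saddle point. As a convention, energies are given in electronic energy at ωB97M-V/def2-TZVP//B3LYP-D3(BJ)/def2-SVP in the gas phase, unless something else is named, and a barrier is counted from the minimum at the reactant end of the path. The calculation gives a barrier of 95.2 kcal/mol in electronic energy above the minimum at the reactant end of the path at ωB97M-V/def2-TZVP//B3LYP-D3(BJ)/def2-SVP in the gas phase. Set against this number, the blind forecast of 80.0 kcal/mol for the barrier in electronic energy above the minimum at the reactant end of the path at ωB97M-V/def2-TZVP//B3LYP-D3(BJ)/def2-SVP in the gas phase lies 15.2 kcal/mol under the calculated value.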